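In `O=[C:5](O)[C:2](=[C:9]=[NH:3])[OH:1]>>[H]/[N:3]=[C:9]([C:5](=O)O)/[C-:2]=[O+:1]/[H]`, the bond to be made is C5-C9 and the bond to be broken is C5-C2. A carbon-carbon bond forms, a carbon-carbon bond breaks, a carbon-oxygen single bond becomes a double bond and a carbon-carbon double bond becomes a single bond: this pattern the step shares with the other members of its class, steps that start from one molecule, all from a public data set, all recomputed alike. The sorting looks at the changing bonds and at which of them share an atom, at nothing beyond in the molecule; the members hold up to 10 non-hydrogen atoms. The reactant `[NH:3]=[C:9]=[C:2]([OH:1])[C:5](=O)O` is a ketenimine: N3, C9 and C2 form a chain joined by two cumulated double bonds, and N3 carries one hydrogen. C2, at the end of that chain, carries two substituents, the hydroxyl group through O1 and the carboxyl group through C5. C9 bears nothing beyond its double bonds to N3 and C2. The carboxyl group passes from C2 to the neighbouring atom C9. At the saddle point C2, C5 and C9 form a three-membered ring, with O1 and N3 outside it. In the product `[H]/[N:3]=[C:9](/[C-:2]=[O+:1]/[H])[C:5](=O)O`, C9 is the branching atom, bearing N3, C2 and the carboxyl group. C2-C9 drops to a single bond and C2-O1 rises to a double bond. C2 now has O1 and C9 as its sole neighbours and is drawn with a formal negative charge. O1, which bears its hydrogen, is drawn with a formal positive charge. Both barriers are electronic energies in the gas phase, counted from the minimum at the reactant end of the path, on geometries from B3LYP-D3(BJ)/def2-SVP. From B3LYP/def2-SVP to B3LYP-D3(BJ)/def2-SVP this step's barrier goes from 60.3 kcal/mol to 60.2 kcal/mol: by -0.1 kcal/mol. Eight of ten of the 73 steps of its class computed alike show a move between -0.9 kcal/mol and +0.3 kcal/mol, with a median of -0.4 kcal/mol: this step lies inside that span. In the median the class hardly moves, by -0.4 kcal/mol: what matters is the allowance; for a next step computed alike expect the barrier at B3LYP-D3(BJ)/def2-SVP within 0.7 kcal/mol of its barrier at B3LYP/def2-SVP plus the class's median: it held in eight of ten or more of these steps. On this step itself the barrier at B3LYP/def2-SVP lies 0.1 kcal/mol from the one at B3LYP-D3(BJ)/def2-SVP; the median added brings it to 59.9 kcal/mol, 0.3 kcal/mol away: within the allowance; on this step the median added makes the miss larger, not smaller. This step belongs to the 73 steps counted.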